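Here is the step on the board: `CC(C)C[C:4]#[N+:2][N-:1]/[CH:7]=[N:5]/C>>CC(C)C[c:4]1[n:5](C)[cH:7][n:1][n:2]1`. On the left, C4 carries an isobutyl group and is triply bonded to N2, which bears a formal plus charge. Next along the chain, N1 bears a formal minus charge. C7 carries one hydrogen and is doubly bonded to N5, and N5 carries a methyl group. On the right we have a five-membered ring, and C4-N5 is the bond that forms. In that ring, N1-C7 gains double-bond character, C4-N2 drops from a triple to a double bond and C7-N5 drops to a single bond. As drawn, from left to right, this step is a ring closure of an N-imidoyl nitrile imine to a 4H-1,2,4-triazole.

We have the saddle point and the minima on both sides optimised at B3LYP-D3(BJ)/def2-SVP, and every other level we take up is a single point on those geometries. How high is the barrier to closing this ring? And how far apart do our levels place it? Energies are given in electronic energy at B3LYP-D3(BJ)/def2-SVP in the gas phase and a barrier is counted from the reactant at its lowest located minimum, unless something else is named.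

We begin with a barrier that comes to 7.4 kcal/mol above the reactant at its lowest located minimum, in electronic energy at B3LYP-D3(BJ)/def2-SVP in the gas phase. Keeping the geometries, we write beside it a barrier that comes to 6.5 kcal/mol above the reactant at its lowest located minimum, in electronic energy at B3LYP-D3(BJ)/def2-TZVP//B3LYP-D3(BJ)/def2-SVP in the gas phase. The next single point brings a barrier that comes to 7.8 kcal/mol above the reactant at its lowest located minimum, in electronic energy at M06-2X/6-31G(d)//B3LYP-D3(BJ)/def2-SVP in the gas phase. The last one brings a barrier that comes to 7.9 kcal/mol above the reactant at its lowest located minimum, in electronic energy at M06-2X/def2-TZVP//B3LYP-D3(BJ)/def2-SVP in the gas phase.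

Now we look at the two ends of the step, the open chain and the finished ring. Again we start from the level of the geometry, with a -51.3 kcal/mol reaction energy between the reactant and the product, each at its lowest located minimum, in electronic energy at B3LYP-D3(BJ)/def2-SVP in the gas phase. Next to it we note a -50.6 kcal/mol reaction energy between the reactant and the product, each at its lowest located minimum, in electronic energy at B3LYP-D3(BJ)/def2-TZVP//B3LYP-D3(BJ)/def2-SVP in the gas phase. The next single point brings a -58.1 kcal/mol reaction energy between the reactant and the product, each at its lowest located minimum, in electronic energy at M06-2X/6-31G(d)//B3LYP-D3(BJ)/def2-SVP in the gas phase. The last one brings a -55.6 kcal/mol reaction energy between the reactant and the product, each at its lowest located minimum, in electronic energy at M06-2X/def2-TZVP//B3LYP-D3(BJ)/def2-SVP in the gas phase.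

Back to the barrier, then, and to the question of how far apart the levels place it. We set each single point against the level of the geometry, in the same order as before. Going from B3LYP-D3(BJ)/def2-SVP to B3LYP-D3(BJ)/def2-TZVP//B3LYP-D3(BJ)/def2-SVP, in electronic energy in the gas phase, moves the barrier, counted from the reactant at its lowest located minimum, by 0.9 kcal/mol: the two values count as about the same. For the next level on our list, going from B3LYP-D3(BJ)/def2-SVP to M06-2X/6-31G(d)//B3LYP-D3(BJ)/def2-SVP, in electronic energy in the gas phase, moves the barrier, counted from the reactant at its lowest located minimum, by 0.4 kcal/mol: the two values count as about the same. And for the last one on the board, going from B3LYP-D3(BJ)/def2-SVP to M06-2X/def2-TZVP//B3LYP-D3(BJ)/def2-SVP, in electronic energy in the gas phase, moves the barrier, counted from the reactant at its lowest located minimum, by 0.5 kcal/mol: the two values count as about the same.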